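`C[C@H:3](c1ccoc1)[c:2]1[n:1][o:4][c:8](=O)[o:7]1`

Bonds C3-N1, C3-C2, N1-O4 and C8-O7 are the ones to read in `C[C@H:3](c1ccoc1)[c:2]1[n:1][o:4][c:8](=O)[o:7]1>>C[C@H:3](c1ccoc1)[N:1]=[C:2]=[O:7].O=[C:8]=[O:4]`. As drawn, from left to right, this step is a loss of carbon dioxide from a dioxazolone to an isocyanate (the Lossen type).

The reactant is a dioxazolone, a five-membered ring made of two oxygens, one nitrogen and two carbons, with a side chain on one ring carbon. In the ring, C2 is bonded to N1 and O7, C8 is bonded to O4 and O7, and N1 is bonded to O4. C8 also carries a carbonyl oxygen outside the ring. The side chain starts at C3, which is bonded to C2 and carries a methyl group, a hydrogen and a furan ring, joined through a ring carbon that is not next to the furan oxygen. The product side holds two separate molecules. One is the isocyanate, with the chain C3, N1, C2, O7 ending in two double bonds. The other is carbon dioxide, built from C8, O4 and the carbonyl oxygen. C3 passes from C2 to N1: C3-N1 is the new bond and C3-C2 is lost. N1-O4 breaks and C8-O7 breaks, which opens the ring. C2-O7 rises to a double bond, and O4-C8 rises to a double bond.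

By reaction energy is meant the difference between the separate, relaxed molecules of the two sides; the energies are electronic, in the gas phase; one set of geometries, optimised at B3LYP-D3(BJ)/def2-SVP, serves both levels. From B3LYP/def2-SVP to B3LYP-D3(BJ)/def2-SVP this step's reaction energy goes from -43.3 kcal/mol to -40.0 kcal/mol: the reaction energy shifts by +3.3 kcal/mol. Within the class, over 256 counted steps, shifts run from +3.2 kcal/mol to +4.2 kcal/mol in eight cases of ten, with a median of +3.5 kcal/mol; this step is among those counted and lies inside that span. For a further step in this class, the class's rule gives that step's reaction energy at B3LYP-D3(BJ)/def2-SVP as the one at B3LYP/def2-SVP plus 3.5 kcal/mol, allowing 0.7 kcal/mol (how far that span reaches from its median); it is the shift's spread that the margin measures: how near either level comes to the true value is another matter. Applied to this step, the rule turns -43.3 kcal/mol into -39.8 kcal/mol (plus 3.5 kcal/mol); the value computed at B3LYP-D3(BJ)/def2-SVP is -40.0 kcal/mol; the difference, 0.2 kcal/mol, is inside the margin.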